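`C/[CH:7]=[CH:8]/[OH:1].N=[C:2]=[O:5]`

Two bonds have to be made and one broken. C7-C2 forms between the enol carbon C7 of `C/[CH:7]=[CH:8]/[OH:1]` and the central carbon C2 of `N=[C:2]=[O:5]`. O5-H1 forms on the oxygen of that second molecule. O1-H1 breaks on the enol. As drawn, C8-C7 drops to a single bond, C8-O1 rises to a double bond, and C2-O5 drops to a single bond. The product is `[H]/N=[C:2](\[OH:5])[CH:7](C)[CH:8]=[O:1]`: an aldehyde with a methyl group on C7 and, next to it, a carbon C2 that carries both a hydroxyl group and an imine nitrogen.

Count the reacting atoms round: O1, H1, O5, C2, C7, C8. At the saddle point these form a ring of six atoms, so the hydrogen H1 passes from one oxygen to the other in the same step that joins the two carbons.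

The saddle point and the minima on both sides of it were optimised at B3LYP-D3(BJ)/def2-SVP; each other level is a single point on those structures. Two questions matter to someone who wants to quote a barrier for this step. How high is it at the level of the geometries? And how does the number move when the level changes?

A word on conventions: what follows is electronic energy at B3LYP-D3(BJ)/def2-SVP in the gas phase wherever nothing else is named, with each barrier counted from the separated molecules. The calculation gives a 15.0 kcal/mol barrier in electronic energy above the separated molecules at B3LYP-D3(BJ)/def2-SVP in the gas phase. With the dispersion term left out, the calculation gives a 19.8 kcal/mol barrier in electronic energy above the separated molecules at B3LYP/def2-SVP//B3LYP-D3(BJ)/def2-SVP in the gas phase. The third level gives a 20.5 kcal/mol barrier in electronic energy above the separated molecules at ωB97M-V/def2-TZVP//B3LYP-D3(BJ)/def2-SVP in the gas phase.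

Now the differences against the level of the geometries. According to the calculation, at B3LYP-D3(BJ)/def2-SVP, in electronic energy, the D3(BJ) dispersion term lowers the barrier, counted from the separated molecules, by 4.7 kcal/mol. For the remaining level, in electronic energy in the gas phase, the change from B3LYP-D3(BJ)/def2-SVP to ωB97M-V/def2-TZVP//B3LYP-D3(BJ)/def2-SVP raises the barrier, counted from the separated molecules, by 5.5 kcal/mol.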